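`O=[C:1]1[CH2:5][CH:8]=[CH:6][C@H:4](C2CCCC2)[O:2]1>>O=[C:1]=[O:2].C1CCC(/[CH:4]=[CH:6]/[CH:8]=[CH2:5])C1`

`COC[C@H:4]1[CH:6]=[CH:8][CH2:5][C:1](=O)[O:2]1>>COC/[CH:4]=[CH:6]/[CH:8]=[CH2:5].O=[C:1]=[O:2]`

The pair shown is made of two reactions of a single class: from left to right as drawn, a retro-hetero-Diels-Alder loss of carbon dioxide from a 3,6-dihydro-2-pyranone to a diene each time.

The single change between the two structures is the group on C4: the cyclopentyl member carries a cyclopentyl ring there, the methoxymethyl member a methoxymethyl chain. The left-hand side of each reaction holds one molecule, a six-membered ring of C1, C5, C8, C6, C4 and O2, with a carbonyl oxygen on C1 and a double bond between C8 and C6. The right-hand side holds two molecules: carbon dioxide, made of C1, O2 and the carbonyl oxygen, and an open-chain diene running through C4, C6, C8 and C5. In both reactions C5-C1 and C4-O2 are gone, and the ring with them. C5-C8, C6-C4 and O2-C1 are each single on the left-hand side and double on the right-hand side, while C8-C6 drops to a single bond. On the left-hand side the group stands directly on C4, the ring carbon that also holds O2, so it sits on an atom whose bonds change. On the right-hand side it stands on that same atom, now an end carbon of the diene. In the cyclopentyl member a ring carbon of the group is joined to C4; in the methoxymethyl member a methylene carbon is joined to it, with the ether oxygen next along the chain.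

The reaction energies compared are electronic ones, for the gas phase; a difference of 1.0 kcal/mol or less is too close to call; above that, the lower reaction energy is the more negative or less positive one; either member's reaction energy is a difference between the separate, relaxed molecules of the two sides: right-hand side less left-hand side; the four numbers rest on the structures optimised at B3LYP-D3(BJ)/def2-SVP.

The cyclopentyl member has a reaction energy of -3.5 kcal/mol at B3LYP/def2-SVP, the methoxymethyl member one of -2.1 kcal/mol; the two differ by 1.4 kcal/mol, with the cyclopentyl member the lower.

At B3LYP-D3(BJ)/def2-SVP the cyclopentyl member shows a reaction energy of 3.7 kcal/mol, the methoxymethyl member one of 3.9 kcal/mol; neither is named as the lower, since 0.2 kcal/mol is too close to call.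

Subtracting the cyclopentyl member's reaction energy from the methoxymethyl member's gives the energy of a formal exchange: the methoxymethyl member's reaction forwards, the cyclopentyl member's backwards.

The shifts from B3LYP/def2-SVP to B3LYP-D3(BJ)/def2-SVP are +7.2 kcal/mol (the cyclopentyl member) and +6.0 kcal/mol (the methoxymethyl member): the difference goes from +1.4 kcal/mol to +0.2 kcal/mol, a change of 1.2 kcal/mol.

In this class, where 387 pairs of 306 reactions are counted, the median shift of a reaction energy is 4.5 kcal/mol in size, the median change of a difference 0.4 kcal/mol; eight in ten differences change by 0.9 kcal/mol or less; a lower member is named at B3LYP/def2-SVP in 276 pairs; at B3LYP-D3(BJ)/def2-SVP that member stays lower in 258, gives way in none, and the call is too close in 18; this pair was itself counted.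

If a further pair from the class is to be judged, estimate the difference at B3LYP-D3(BJ)/def2-SVP by the one at B3LYP/def2-SVP; eight times out of ten the two lie within 0.9 kcal/mol; the ranking is kept in 258 of 276 ranked pairs; one reaction energy alone shifts by 4.5 kcal/mol in the median, at least double the 0.4 kcal/mol of a difference; what is measured is the change of level, not the error of either level.

For this pair the rule is off by 1.2 kcal/mol, a miss outside the 0.9 kcal/mol that covers eight pairs in ten; at B3LYP/def2-SVP the lower reaction energy belongs to the cyclopentyl member; at B3LYP-D3(BJ)/def2-SVP the call is too close.

How often such an estimate holds was counted on some computed cases of the class; for further cases it may hold less often.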